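On seeing `Cl[C:3]1=[CH:4]C[CH:1]=[CH:9]1.C/[N:8]=[CH:6]/c1cc(F)cc(F)c1>>C[N:8]1[C@H:1]2C[C@H:4]([C:3](Cl)=[CH:9]2)[C@H:6]1c1cc(F)cc(F)c1`, the forecaster thought that a neutral carbon-nitrogen double bond should be a sluggish partner for this diene.

As drawn, from left to right, this step is a hetero-Diels-Alder reaction of a diene with a heterodienophile. Partner A is `Cl[C:3]1=[CH:4]C[CH:1]=[CH:9]1`, which bears C1, C3, C4 and C9, and partner B is `C/[N:8]=[CH:6]/c1cc(F)cc(F)c1`, which bears C6 and N8.

What can be read off the drawing before anything is computed? Two bonds form, C4-C6 and C1-N8. C6-N8 drops to a single bond, C4-C3 and C9-C1 drop to single bonds, and C3-C9 rises to a double bond. The chlorine stays on C3, the difluorophenyl group stays on C6, and the methyl group stays on N8.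

What could be said about the height of the climb from the structures alone? The forecaster reasoned that the ring should hold the diene ends in the right geometry. It expected this to lower the barrier. It thought the difluorophenyl group should help a little at C6 and the chlorine on C3 should slightly weaken the diene's donor ability. The forecaster expected a barrier a bit above that of an activated alkene case, because no acid activates the carbon-nitrogen double bond.

And what of the lengths of the two new bonds? The forecaster reasoned that C6 should be the more electrophilic end. It expected C4-C6 to be the shorter bond at the transition state because the aryl group should stabilise C6. It expected C1-N8 to stay long because nitrogen should accept the diene's electron density less readily. The forecaster concluded that moderate bond formation and a net exothermic ring closure should give a central transition state.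

Each of these claims needs its own test, and the form of the path has to be known before any of them. The path runs in one stage. Its saddle point has a single imaginary frequency of 497i cm-1. The reacting atoms there form a ring of six atoms, and the path is exo. Which bonds carry the motion across that saddle? Of the stretching of the two forming bonds in the imaginary mode, C4-C6 makes up 39%, and of the stretching of the two forming bonds in the imaginary mode, C1-N8 makes up 61%.

How long are these bonds at that point? The optimised structure has C4-C6 at 2.19 Å at the transition state. The forecast of 2.12 Å for C4-C6 came out 0.07 Å too short, which counts as a hit. Turning to the nitrogen end, the same structure has C1-N8 at 2.00 Å. The forecast of 2.40 Å for C1-N8 came out 0.40 Å too long. For scale, the path ends with C4-C6 at 1.57 Å at the product end of the path and C1-N8 at 1.49 Å.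

A length alone leaves open how far the bonding has come, and that calls for a second measure. The bond orders are of Wiberg's kind, in the IAO basis and the charges are IAO charges, at B3LYP-D3(BJ)/def2-SVP. The bond order of C4-C6 at the transition state, 0.39, is smaller than that of C1-N8, 0.46. The ring of partner A shows a C3-C9 bond order of 1.42 at the transition state, a C4-C3 bond order of 1.37 and a C9-C1 bond order of 1.34. Partner B shows a C6-N8 bond order of 1.41. C4-C6 has covered 42% of the way to its product bond order, and C1-N8 has covered 48% of the way to its product bond order. The two forming bonds have made 45% of their change in bond order on average. The blind forecast that the transition state would be central holds: this is a central transition state.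

Which way has charge moved by this point? Partner A has given up 0.13 e of charge at the transition state, and partner B has taken up 0.13 e of charge at the transition state. Which pair of frontier orbitals stands closest? The gap from the HOMO of partner A to the LUMO of partner B at B3LYP-D3(BJ)/def2-SVP, 4.5 eV, is smaller than the gap from the HOMO of partner B to the LUMO of partner A at B3LYP-D3(BJ)/def2-SVP, 6.1 eV.

Energies remain, and their setting has to be stated before the first of them: the setting, unless another is named: electronic energy with zero-point energy, ωB97M-V/def2-TZVP//B3LYP-D3(BJ)/def2-SVP, the gas phase, with a barrier measured from the separated molecules. What does the saddle point cost, and where does that cost lie? The 22.5 kcal/mol of electronic energy to distort partner A, the 15.0 kcal/mol of electronic energy to distort partner B and the electronic interaction energy of -21.0 kcal/mol between them add up to the barrier of 16.5 kcal/mol in electronic energy above the separated molecules at B3LYP-D3(BJ)/def2-SVP in the gas phase. What separates the two ends of the step? The calculation gives a reaction energy of -13.7 kcal/mol in electronic energy with zero-point energy between the separate, relaxed molecules of the two sides at ωB97M-V/def2-TZVP//B3LYP-D3(BJ)/def2-SVP in the gas phase.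

One height is still open. The last figure to ask for is a barrier of 23.4 kcal/mol in electronic energy with zero-point energy above the separated molecules at ωB97M-V/def2-TZVP//B3LYP-D3(BJ)/def2-SVP in the gas phase. The blind forecast of 24.0 kcal/mol for the barrier in electronic energy with zero-point energy above the separated molecules at ωB97M-V/def2-TZVP//B3LYP-D3(BJ)/def2-SVP in the gas phase came out 0.6 kcal/mol too high, which counts as a hit.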